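Bonds to make and break in `C[C@@]1(c2ccc(F)cc2)C[C@@H:9]2[CH:3]=[CH:2][C@H:5]1[C:7](=O)[O:4]2>>O=[C:7]=[O:4].C[C@@]1(c2ccc(F)cc2)C[CH:9]=[CH:3][CH:2]=[CH:5]1`: C5-C7 and C9-O4 are the two that break, and no new bond is made between atoms that stand apart in the reactant.

The step drawn here, read from left to right, is a retro-Diels-Alder loss of carbon dioxide from the bicyclic adduct of a 2-pyrone and an alkene.

The reactant is a bridged lactone. C5 and C9 are its bridgeheads, each with one hydrogen, and three two-atom bridges join them. One bridge is C2 and C3, drawn with a double bond between them. One is the ester link of C7 and O4, where C7 also carries the carbonyl oxygen. The third is a methylene on C9 and, on C5, a carbon bearing a methyl and a para-fluorophenyl group. Any two of the bridges, with C5 and C9, make a six-membered ring.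

Both breaking bonds lie on the ester bridge, one at each bridgehead. C7 leaves with O4 and the carbonyl oxygen as carbon dioxide, and O4-C7 rises to a double bond. The other product is a cyclohexadiene. In it, C3-C9 rises to a double bond, C5-C2 rises to a double bond, and C2-C3 drops to a single bond. C5 and C9 carry stereo marks in the reactant and none in the diene, where each is an alkene carbon with one hydrogen.

A solvent model enters by single points alone, on the geometries optimised in the gas phase; barriers are heights above the reactant at its lowest located minimum; all barriers rest on electronic energies from B3LYP-D3(BJ)/def2-SVP.

For this step a barrier of 31.6 kcal/mol in the gas phase stands beside one of 30.6 kcal/mol in a conductor-like polarizable continuum model of toluene, a shift of -1.0 kcal/mol with the change of medium.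

Taking the 400 counted steps of the class together, the median of the shifts is -0.9 kcal/mol, and -1.2 kcal/mol to -0.3 kcal/mol is the span of eight in ten; this step belongs to those counted and lies within that span.

Should a further step of the class come up, its barrier in the gas phase less 0.9 kcal/mol stands for the one in the conductor-like model of toluene, the margin being 0.6 kcal/mol, the farthest that the span runs from its median; the margin takes up the spread of the shift: how near a continuum model comes to a real solvent is another matter; at 0.6 kcal/mol the margin is over half of the median's 0.9 kcal/mol: the rule says which way the barrier shifts rather than how far.

Worked through for this step, 31.6 kcal/mol less 0.9 kcal/mol equals 30.7 kcal/mol; computed in the conductor-like model of toluene, the barrier is 30.6 kcal/mol, and that leaves 0.1 kcal/mol, inside the margin; had nothing been taken off, 1.0 kcal/mol would lie between the two.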